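`CCC/[C:9](C)=[S+:8]/[O-:4].N#CC[C:1]#[CH:7]`

Five atoms make up the ring in which the bonds change: C9, S8 and O4 of one partner, C7 and C1 of the other. The reaction as drawn is `CCC/[C:9](C)=[S+:8]/[O-:4].N#CC[C:1]#[CH:7]>>CCC[C@:9]1(C)[S:8][O:4][CH:7]=[C:1]1CC#N`. As drawn, from left to right, this step is a 1,3-dipolar cycloaddition of a sulfine (a thiocarbonyl oxide) to an alkyne. This sulfine has two forms, and this step starts from the one with the larger group on carbon across from the oxygen; its barrier and reaction energy count from that form alone.

The left partner, `CCC/[C:9](C)=[S+:8]/[O-:4]`, holds a chain of three reacting atoms, C9, S8 and O4. C9 bears a methyl group and a propyl group. C9 is joined to S8 by a double bond, and S8 is joined to O4 by a single bond. S8 carries the formal positive charge and O4 the formal negative charge. The right partner, `[CH:7]#[C:1]CC#N`, is a terminal alkyne, with C1 and C7 joined by a triple bond. C7 carries a hydrogen, and C1 carries a methylene group that leads on to the cyano group.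

In the product, `CCC[C@:9]1(C)[S:8][O:4][CH:7]=[C:1]1CC#N`, the same five atoms stand in a ring, read around as C9, S8, O4, C7 and C1. Two bonds form, C9-C1 and O4-C7, and these close the ring. Each new bond joins an end of the three-atom chain to an end of the alkyne. C9-S8 drops to a single bond, and C1-C7 is drawn as a double bond. S8 and O4 carry no formal charge in the product. C9 is a stereocentre there, with its methyl group, its propyl group, S8 and C1 around it.

The path has a single stage. The energies need a convention: here the level is B3LYP-D3(BJ)/def2-SVP in the gas phase, energies are told in electronic energy and a barrier is measured from the complex of the two partners, save where something else is named. Throughout, the charges are IAO charges and the bond orders are of Wiberg's kind, in the IAO basis.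

The pairs C9, C1 and O4, C7 are the ones to watch: the point at 23% of the stretch of the path in which the bonds change has an electronic energy at B3LYP-D3(BJ)/def2-SVP in the gas phase of 21.7 kcal/mol above the complex of the two partners, with 2.49 Å for C9-C1 (bond order 0.16), 2.19 Å for O4-C7 (0.20).

Where on the path does the transition state lie? The transition state comes at 38% of the stretch of the path in which the bonds change. How far have the two forming bonds come at that point? The two forming bonds have made 31% of their change in bond order at the transition state, on average: by that measure (under 40% early, over 60% late) it is early; where it lies on the way, in per cent of the stretch, is another measure. How high does the transition state stand? The climb comes out as a barrier of 24.4 kcal/mol at B3LYP-D3(BJ)/def2-SVP in the gas phase, in electronic energy, above the complex of the two partners. Beside it stands a barrier of 31.5 kcal/mol at ωB97M-V/def2-TZVP//B3LYP-D3(BJ)/def2-SVP in the gas phase, in electronic energy, above the complex of the two partners.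

The next atoms to read are again C9, C1, O4 and C7: the point at 49% of the stretch of the path in which the bonds change has an electronic energy at B3LYP-D3(BJ)/def2-SVP in the gas phase of 21.7 kcal/mol above the complex of the two partners, with 2.21 Å for C9-C1 (bond order 0.47), 1.90 Å for O4-C7 (0.54). From the point at 49% of that stretch the energy has 72.3 kcal/mol yet to fall to the minimum at the product end of the path. For the whole step, the calculation gives a reaction energy of -50.6 kcal/mol at B3LYP-D3(BJ)/def2-SVP in the gas phase, in electronic energy, between the minima at the two ends of the path. Oxidised sulfur needs a larger basis than def2-SVP. B3LYP-D3(BJ)/def2-SVP puts this step's reaction energy too low: on the same geometries ωB97M-V/def2-TZVP gives -42.1 kcal/mol.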